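In `N/[N:6]=[C:3](/N)[CH2:4][CH:8]=O`, C3 bears an amino group and is doubly bonded to N6, which carries a second amino group. C4 is a methylene group between C3 and C8, and C8 is the carbon of a terminal formyl group. The chain is open, and the step takes this one molecule to `N[N:6]1[C@@:3](N)([CH:8]=O)[CH2:4]1`. The bonds that change in this step: a carbon-carbon bond forms, a carbon-nitrogen bond forms, a carbon-carbon bond breaks and a carbon-nitrogen double bond becomes a single bond; the members of its class, steps that start from one molecule, drawn from a public data set and recomputed here, share this pattern. In the steps of one class the same bonds change and the same ones share an atom; the members have at most 10 non-hydrogen atoms.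

Where does the formyl group stand in each structure? C4-C8 breaks and C3-C8 forms, which shifts the formyl group from the methylene carbon C4 to its neighbour C3.

What becomes of N6? C4-N6 forms, and C3-N6 drops to a single bond. The product holds a ring of three atoms, N6, C3 and C4. In that ring C3 now bears an amino group and the formyl group, N6 bears its amino group, and C4 bears two hydrogens.

What ring do the reacting atoms make between the two structures? At the saddle point C3, C8, C4 and N6 form a ring of four atoms, and its four sides are the four bonds that change.

The geometries come from B3LYP-D3(BJ)/def2-SVP; the barriers, electronic energies in the gas phase, count from the minimum at the reactant end of the path. Between B3LYP-D3(BJ)/def2-SVP and ωB97M-V/def2-TZVP this step's barrier moves by +0.9 kcal/mol: from 83.4 kcal/mol to 84.3 kcal/mol. Among the 101 steps of its class computed alike the median move is -0.3 kcal/mol; between -3.8 kcal/mol and +4.2 kcal/mol lie eight of ten: this step lies inside that span. In the median the class hardly moves, by -0.3 kcal/mol: what matters is the allowance; what carries over to a next step computed alike is the barrier at B3LYP-D3(BJ)/def2-SVP plus the class's median, with an allowance of 4.5 kcal/mol, as an estimate of the barrier at ωB97M-V/def2-TZVP: eight of ten or more of the counted steps lay inside. Left as it stands, this step's 83.4 kcal/mol at B3LYP-D3(BJ)/def2-SVP lies 0.9 kcal/mol from its barrier at ωB97M-V/def2-TZVP; with the median added the sum reads 83.1 kcal/mol and misses by 1.2 kcal/mol: within the allowance; on this step the median added makes the miss larger, not smaller. This step belongs to the 101 steps counted.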